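On seeing the structures the forecaster thought of a dipole, three nitrogens in a row with a charge separation along them. The step as drawn, to keep in front of me: `C/[N:9]=[N+:5](\C)[N-:2]C(=O)C(F)(F)F.C/[CH:7]=[CH:8]/CC#N>>C[N:9]1[N:5](C)[N:2](C(=O)C(F)(F)F)[C@H:8](CC#N)[C@H:7]1C`. The step drawn here, read from left to right, is a 1,3-dipolar cycloaddition of an azimine to an alkene. Partner A is `C/[N:9]=[N+:5](\C)[N-:2]C(=O)C(F)(F)F`, which bears N2, N5 and N9, and partner B is `C/[CH:7]=[CH:8]/CC#N`, which bears C7 and C8.

Reading the drawing before anything else. N9 carries a methyl group, N5 in the middle carries a methyl group too, and N2 carries the trifluoroacetyl group. Formally N5 is positive and N2 negative. On the alkene, C7 carries a methyl group and C8 carries a cyanomethyl group. Two bonds form, N9-C7 and N2-C8. N9-N5 drops to a single bond, and C7-C8 drops to a single bond. The product has a five-membered ring made of three adjacent nitrogens and two carbons.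

The forecaster reasoned that the carbonyl and the trifluoromethyl of the acyl group would pull electron density away from N2. That should leave N2 the weaker nucleophilic end. With only a methyl on it, N9 should keep its lone pair more available. The forecaster judged the alkene to be ordinary, with no conjugation to activate it. The cyano group was thought to act only inductively across its methylene. So the forecaster expected the more nucleophilic N9 to have the shorter distance to C7 at the transition state. N2-C8 would be the longer of the two, and both would sit in the usual range for forming nitrogen-carbon bonds.

The barrier was thought to be raised by the disubstituted, unactivated alkene and by the acyl group damping the dipole. Loss of translational and rotational freedom should add a further cost in free energy. The forecaster pictured the new bonds as formed in part and the ring as not yet in its final shape. Such a transition state should count as central.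

Now the calculation. The path runs in one stage, and the saddle point has a single imaginary frequency of 348i cm-1. N9-C7 makes up 69% of the stretching of the two forming bonds in the imaginary mode, and N2-C8 makes up 31% of the stretching of the two forming bonds in the imaginary mode.

Distances come next, bond by bond. The optimised structure has an N9-C7 distance of 2.04 Å at the transition state. The forecast of 2.12 Å for N9-C7 is 0.08 Å longer than the calculated value and counts as a hit. For the other new bond the geometry has an N2-C8 distance of 2.13 Å. The forecast of 2.30 Å for N2-C8 is 0.17 Å longer than the calculated value. N2-C8 at the transition state, 2.13 Å, is longer than N9-C7, 2.04 Å. Worth setting beside these is the finished ring, which has an N9-C7 distance of 1.46 Å at the product end of the path and an N2-C8 distance of 1.47 Å.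

Then the electrons. By bond order is meant the Wiberg bond order in the IAO basis, at B3LYP-D3(BJ)/def2-SVP. The bond order of N9-C7 at the transition state, 0.45, is larger than that of N2-C8, 0.36. The two drawn double bonds stand at a bond order of 1.29 for N9-N5 at the transition state and a bond order of 1.39 for C7-C8. N9-C7 has made 46% of its change in bond order, and N2-C8 has made 38% of its change in bond order. On average the two forming bonds stand at 42% of their change in bond order. The blind forecast that the transition state would be central holds: the transition state is central.

Now the energies. Energies are given in free energy (harmonic, 1 M) at ωB97M-V/def2-TZVP//B3LYP-D3(BJ)/def2-SVP in the gas phase, unless something else is named, and a barrier is counted from the separated molecules. This step's numbers are for its endo transition state. Orbitals: partner A has the HOMO of partner A at -7.2 eV at B3LYP-D3(BJ)/def2-SVP and the LUMO of partner A at -2.8 eV at B3LYP-D3(BJ)/def2-SVP. Partner B has the HOMO of partner B at -7.4 eV at B3LYP-D3(BJ)/def2-SVP and the LUMO of partner B at -0.2 eV at B3LYP-D3(BJ)/def2-SVP. The gap from the HOMO of partner A to the LUMO of partner B at B3LYP-D3(BJ)/def2-SVP, 6.9 eV, is larger than the gap from the HOMO of partner B to the LUMO of partner A at B3LYP-D3(BJ)/def2-SVP, 4.6 eV.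

Splitting the climb at the saddle point into distortion and interaction, the 11.4 kcal/mol of electronic energy to distort partner A, the 14.1 kcal/mol of electronic energy to distort partner B and the electronic interaction energy of -20.2 kcal/mol between them add up to the barrier of 5.3 kcal/mol in electronic energy above the separated molecules at B3LYP-D3(BJ)/def2-SVP in the gas phase. The electronic distortion energy of partner B at B3LYP-D3(BJ)/def2-SVP in the gas phase, 14.1 kcal/mol, is larger than that of partner A, 11.4 kcal/mol. Over the whole step the calculation has a reaction energy in free energy (harmonic, 1 M) between the separate, relaxed molecules of the two sides at ωB97M-V/def2-TZVP//B3LYP-D3(BJ)/def2-SVP in the gas phase that comes to -31.1 kcal/mol.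

The height of the barrier across the levels is the remaining item. Keeping the structures of the saddle point and of the minima on both sides as B3LYP-D3(BJ)/def2-SVP gave them, the barrier in free energy (harmonic, 1 M) above the separated molecules in the gas phase is 19.6 kcal/mol at B3LYP-D3(BJ)/def2-SVP, 23.0 kcal/mol at M06-2X/6-31G(d), 30.1 kcal/mol at M06-2X/def2-TZVP, 30.1 kcal/mol at ωB97X-D/def2-TZVP and 29.1 kcal/mol at ωB97M-V/def2-TZVP. The blind forecast of 30.0 kcal/mol for the barrier in free energy (harmonic, 1 M) above the separated molecules at ωB97M-V/def2-TZVP//B3LYP-D3(BJ)/def2-SVP in the gas phase lies 0.9 kcal/mol over the calculated value and counts as a hit.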